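The forecaster had the two structures in front of it, along with the bonds that change, the level and the medium. It could see no number from the calculation: no energy, no length, no bond order. All that it had to work from lay in the drawing, and the reader can start from the same place.

The step, with labels on the reacting atoms, is `Clc1ccccc1[C:2]#[N+:9][S-:4].FC(F)(F)[C:5]#[CH:3]>>FC(F)(F)[c:5]1[c:2](-c2ccccc2Cl)[n:9][s:4][cH:3]1`.

As drawn, from left to right, this step is a 1,3-dipolar cycloaddition of a nitrile sulfide to an alkyne.

Partner A is `[S-:4][N+:9]#[C:2]c1ccccc1Cl`, which bears C2, S4 and N9, and partner B is `[CH:3]#[C:5]C(F)(F)F`, which bears C3 and C5.

In partner A, C2 carries the chlorophenyl ring and is joined by a triple bond to N9, which bears the formal positive charge. N9 is bonded in turn to S4, which bears the formal negative charge. In partner B, C5 carries the trifluoromethyl group and is joined by a triple bond to C3, which carries a hydrogen. The product holds a five-membered ring. That ring closes through two new bonds, C2-C5 and S4-C3, while C2 keeps the chlorophenyl ring, C5 keeps the trifluoromethyl group and C3 keeps its hydrogen.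

What could be expected from this drawing alone? The forecaster reasoned that sulfur was large and that its bonds were long. It expected the forming S4-C3 contact to be the longer of the two forming contacts at the transition state. The forecaster argued that the step would create two new bonds and a ring from a reactive dipole. It expected a strongly exothermic step, and it concluded that the transition state should lie early. The forecaster judged the trifluoromethyl group strongly withdrawing and the alkyne electron-poor. It reasoned that such an alkyne would narrow the orbital gap to the dipole, and it expected that gap to keep the barrier low.

Now the calculation, beginning with the point of highest energy on the way to the ring. The calculation locates a saddle point with a single imaginary frequency of 330i cm-1, and the path has a single stage. Of the stretching of the two forming bonds in the imaginary mode, C2-C5 makes up 71%.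

How far apart are the reacting atoms at that point? Two distances settle the shape of the approach, and each can be taken in turn.

On the carbon side, the optimised structure has C2-C5 measuring 2.41 Å at the transition state. The forecast of 2.30 Å for C2-C5 is 0.11 Å shorter than the calculated value and counts as a hit. The path ends with C2-C5 measuring 1.44 Å at the product end of the path.

On the sulfur side, the same structure has S4-C3 measuring 2.61 Å at the transition state. The forecast of 2.50 Å for S4-C3 is 0.11 Å shorter than the calculated value and counts as a hit. The path ends here with S4-C3 measuring 1.72 Å at the product end of the path.

How much of each new bond exists at the saddle point? By bond order is meant the Wiberg bond order in the IAO basis, by charge the IAO charge, at B3LYP-D3(BJ)/def2-SVP. The bond order of S4-C3 at the transition state, 0.27, is larger than that of C2-C5, 0.19. The two triple bonds of the drawing carry a C2-N9 bond order of 2.20 at the transition state and a C5-C3 bond order of 2.59.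

Bond orders can also be read as progress along the whole change. C2-C5 has made 16% of its change in bond order, and S4-C3 has made 21% of its change in bond order. On average the two forming bonds stand at 19% of their change in bond order, and the calculation assigns a synchronicity of 0.84 at the transition state. The blind forecast that the transition state would be early holds: the saddle point is early.

Which pair of frontier orbitals stands closer across the two molecules? The computed levels begin with the HOMO of partner A at -5.8 eV at B3LYP-D3(BJ)/def2-SVP and the LUMO of partner A at -2.1 eV at B3LYP-D3(BJ)/def2-SVP. Opposite them lie the HOMO of partner B at -8.9 eV at B3LYP-D3(BJ)/def2-SVP and the LUMO of partner B at -0.3 eV at B3LYP-D3(BJ)/def2-SVP. The gap from the HOMO of partner A to the LUMO of partner B at B3LYP-D3(BJ)/def2-SVP, 5.5 eV, is smaller than the gap from the HOMO of partner B to the LUMO of partner A at B3LYP-D3(BJ)/def2-SVP, 6.7 eV.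

That leaves the energies: what the whole step releases, and how high the pass is on the way there. The level is B3LYP-D3(BJ)/def2-TZVP//B3LYP-D3(BJ)/def2-SVP in the gas phase and the energies are given in electronic energy, unless something else is named; a barrier is counted from the separated molecules. Between the two sides of the drawn reaction stands a reaction energy of -79.9 kcal/mol in electronic energy between the separate, relaxed molecules of the two sides at B3LYP-D3(BJ)/def2-TZVP//B3LYP-D3(BJ)/def2-SVP in the gas phase. The climb comes out as a 6.1 kcal/mol barrier in electronic energy above the separated molecules at B3LYP-D3(BJ)/def2-TZVP//B3LYP-D3(BJ)/def2-SVP in the gas phase. The blind forecast of 11.0 kcal/mol for the barrier in electronic energy above the separated molecules at B3LYP-D3(BJ)/def2-TZVP//B3LYP-D3(BJ)/def2-SVP in the gas phase lies 4.9 kcal/mol over the calculated value. B3LYP-D3(BJ)/def2-TZVP puts this step's reaction energy too high: on the same geometries ωB97M-V/def2-TZVP gives -91.4 kcal/mol.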